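`CC(C)(c1cccc(Cl)c1)[C:8]#[CH:3].C[S:7][OH:4]>>CC(C)(c1cccc(Cl)c1)/[CH:8]=[CH:3]/[S@:7](C)=[O:4]`

`CC(C)(C1CC1)[C:8]#[CH:3].C[S:7][OH:4]>>CC(C)(C1CC1)/[CH:8]=[CH:3]/[S@@:7](C)=[O:4]`

One class holds both reactions shown: taken from left to right as drawn, either one is a syn addition of a sulfenic acid to an alkyne over five centres, giving the vinyl sulfoxide.

Same in both: the left-hand side is two molecules, and one of them is the identical sulfenic acid, with a methyl group on S7 and the oxygen O4 carrying H4. The other is in each case a terminal alkyne, with C3 as the end carbon, still holding its own hydrogen, and C8 as the inner carbon, joined to a quaternary carbon that also holds two methyl groups. The right-hand side of each is a single molecule, the vinyl sulfoxide: C3 now bears the sulfur, and C8 bears the former H4.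

Bonds, once for both: C8-H4 forms, C3-S7 forms, O4-H4 breaks. C8-C3 is triple on the left and drawn double on the right. The sulfur-oxygen bond is single on the left and drawn double on the right.

The changed group is the remaining substituent on the quaternary carbon. In the 3-chlorophenyl member it is a benzene ring attached through one ring carbon, with chlorine at the meta position. In the cyclopropyl member it is a three-membered ring, also attached through one ring carbon. The quaternary carbon is next to C8 on both sides of both reactions. That puts the group further off: on no atom whose bonds change and next to none, with that one carbon between it and C8.

Either member's reaction energy is a difference between the separate, relaxed molecules of the two sides: right-hand side less left-hand side; gas phase and electronic energy are common to the four reaction energies; the structures of reactants and products were optimised once, at B3LYP-D3(BJ)/def2-SVP, and both levels use them; reaction energies are ranked with their signs, the more negative being the lower, and not ranked at 1.0 kcal/mol or less apart.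

The 3-chlorophenyl member's reaction energy at B3LYP-D3(BJ)/def2-SVP amounts to -26.5 kcal/mol, the cyclopropyl member's to -25.4 kcal/mol, so that the 3-chlorophenyl member lies 1.1 kcal/mol lower.

For the reaction energy at B3LYP-D3(BJ)/def2-TZVP the calculation returns -32.7 kcal/mol for the 3-chlorophenyl member and -31.5 kcal/mol for the cyclopropyl member, so that the 3-chlorophenyl member lies 1.2 kcal/mol lower.

Run the cyclopropyl member's reaction forwards and the 3-chlorophenyl member's backwards, on paper: the energy of that exchange is the cyclopropyl member's reaction energy less the 3-chlorophenyl member's.

Between B3LYP-D3(BJ)/def2-SVP and B3LYP-D3(BJ)/def2-TZVP the shifts in reaction energy are -6.2 kcal/mol for the 3-chlorophenyl member, -6.1 kcal/mol for the cyclopropyl member; the difference between the two changes by 0.1 kcal/mol, from +1.1 kcal/mol to +1.2 kcal/mol.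

For 217 pairs from 172 reactions of the class, the median shift of a reaction energy is 5.9 kcal/mol in size, the median change of a difference 0.4 kcal/mol; eight in ten differences change by 1.2 kcal/mol or less; 144 pairs can be ranked at B3LYP-D3(BJ)/def2-SVP, and at B3LYP-D3(BJ)/def2-TZVP the ranking is unchanged in 120, reversed in none and lost, as too close, in 24; this pair is part of that count.

For one more pair from the class, take the difference at B3LYP-D3(BJ)/def2-TZVP to be its value at B3LYP-D3(BJ)/def2-SVP: within 1.2 kcal/mol of that value eight times out of ten; of the 144 ranked pairs the ranking survives in 120; for a single reaction energy the median shift is 5.9 kcal/mol, two times the difference's 0.4 kcal/mol or more; the accuracy of either level is not what these counts test.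

The rule, applied to this pair, misses by 0.1 kcal/mol, within the 1.2 kcal/mol allowed; the 3-chlorophenyl member stays the lower member, at B3LYP-D3(BJ)/def2-SVP and at B3LYP-D3(BJ)/def2-TZVP.

How often such an estimate holds was counted on some computed cases of the class; for further cases it may hold less often.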